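Start with what the forecaster had in hand, and what it lacked. It had the drawn structures, the list of bonds that change, the method and the question. It had no number from the calculation. You are in the same position for the next few minutes, so look at the reactant, `C[C@H:8](c1cccc(Cl)c1)/[CH:1]=[CH:4]\[CH:7]=[CH2:2]`, and at the product, `C/[C:8](c1cccc(Cl)c1)=[CH:1]/[CH:4]=[CH:7]\[CH3:2]`.

What can you read off the drawing? H8 sits on C8, and C8 also carries a methyl group and a chlorophenyl ring. From C8 a chain runs over C1, C4 and C7 to the terminal carbon C2. In the step the H8-C8 bond breaks and the H8-C2 bond forms. As drawn, C8-C1 rises to a double bond and C1-C4 drops to a single bond. Likewise C4-C7 rises to a double bond and C7-C2 drops to a single bond. In the product the aryl ring is attached directly to a carbon of the new diene.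

How did the forecaster get from there to its guesses? The forecaster pictured a hydrogen shift along the diene, with H8 passing from one end of the chain to the other. It reasoned that the cis arrangement as drawn would already bring C2 near the hydrogen on C8. The forecaster argued that the methyl group and the aryl ring should weaken the bond from C8 to its hydrogen and should stabilise whatever character develops on C8. It thought that the conjugation of the aryl ring with the new diene would make the step release energy, and that this would pull the saddle point toward the reactant side. The barrier was therefore expected to lie below that of a bare pentadiene. For the geometry, the forecaster expected H8 roughly midway between the two carbons, but somewhat closer to C8 than to C2. The forecaster judged that this asymmetry would leave the transition state central.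

Now to the calculation, beginning with geometry. Where does H8 start? The optimised path has H8-C8 measuring 1.10 Å at the reactant end of the path. At the saddle point you find H8-C8 measuring 1.45 Å at the transition state. On this breaking bond, the forecast of 1.40 Å for H8-C8 was 0.05 Å too short, which counts as a hit. And the other side of the hydrogen? The same structure shows H8-C2 measuring 1.45 Å. The forecast of 1.50 Å for H8-C2 was 0.05 Å too long, which counts as a hit.

How far have the two bonds come by then? One convention is needed here: the charges are IAO charges and the bond orders are of Wiberg's kind, in the IAO basis, at B3LYP-D3(BJ)/def2-SVP. Counted that way, H8-C8 has covered 52% of the way to its product bond order at the transition state, and H8-C2 has covered 47% of the way to its product bond order. The carbon chain has C8-C1 with a bond order of 1.29, C1-C4 with a bond order of 1.51 and C4-C7 with a bond order of 1.41. Regarding the place of the saddle point on the path, the blind forecast that the transition state would be central holds: the saddle point is central.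

That leaves the energies, and again a convention comes in front: barriers are counted from the reactant at its lowest located minimum; unless something else is named they are given in enthalpy, in the gas phase, at M06-2X/def2-TZVP//B3LYP-D3(BJ)/def2-SVP. What does the step give back? The two sides are separated by a reaction energy of -5.5 kcal/mol in enthalpy between the separate, relaxed molecules of the two sides at M06-2X/def2-TZVP//B3LYP-D3(BJ)/def2-SVP in the gas phase. How high is the climb? The calculation finds a 33.8 kcal/mol barrier in enthalpy above the reactant at its lowest located minimum at M06-2X/def2-TZVP//B3LYP-D3(BJ)/def2-SVP in the gas phase. For that height, the blind forecast of 32.0 kcal/mol for the barrier in enthalpy above the reactant at its lowest located minimum at M06-2X/def2-TZVP//B3LYP-D3(BJ)/def2-SVP in the gas phase was 1.8 kcal/mol too low, which counts as a hit.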